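`C[C:8](=O)[NH:6]C[C:1](=O)[NH2:3]`

A: Four bonds are in play. N6-C1 forms and C8-N3 forms, while C1-N3 breaks and N6-C8 breaks. The reactant is `C[C:8](=O)[NH:6]C[C:1](=O)[NH2:3]`, a chain with two amide groups joined through one methylene carbon.

B: Let me read it off the drawing. N6 carries the acetyl carbon C8. C1 is the carbonyl carbon at the other end of the chain, and it carries the amino nitrogen N3. What comes out?

A: N6 takes C1, and the methylene carbon already links these two atoms, so a ring of three atoms closes: `O=[C:1]1C[NH:6]1`. N3 goes over to C8 with its hydrogens and gives `C[C:8](=O)[NH2:3]`. The two nitrogens trade their carbonyl carbons.

B: And the atoms that react are C1, N3, C8 and N6, nothing else?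

A: Yes, these four make up the ring of the transition state. No hydrogen moves between atoms.

B: Then my questions. Where do the four atoms stand at the start of the stretch in which the bonds change? Where on that stretch does the transition state lie, and what do the four bonds look like there? Do the two breaking bonds go as a pair or in a sequence? And how high is the barrier?

A: Two conventions before any number. On energies, energies are given in electronic energy at B3LYP-D3(BJ)/def2-SVP in the gas phase, unless something else is named, and a barrier is counted from the minimum at the reactant end of the path. On bonds, the bond orders are of Wiberg's kind, in the IAO basis.

B: Start at the reactant end. I want to see the two distances across the ring and the two amide bonds.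

A: The calculation gives the following: at 1% of the stretch of the path in which the bonds change the electronic energy at B3LYP-D3(BJ)/def2-SVP in the gas phase is 25.7 kcal/mol above the minimum at the reactant end of the path, with N6-C1 at 2.30 Å (bond order 0.03), C8-N3 at 2.61 Å (0.02), C1-N3 at 1.38 Å (1.19), N6-C8 at 1.41 Å (1.07).

B: Now look at the top of the path. There the two contacts across the ring and the two old amide bonds can be read side by side.

A: According to the calculation, at 62% of that stretch the energy is 88.0 kcal/mol, with N6-C1 at 1.64 Å (bond order 0.63), C8-N3 at 1.58 Å (0.76), C1-N3 at 1.61 Å (0.70), N6-C8 at 1.96 Å (0.38).

B: Is that point the saddle itself?

A: It is: the transition state comes at 62% of the stretch of the path in which the bonds change.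

B: Then the sequence of the two bonds that break. Which one goes ahead of the other?

A: The calculation finds that along the path N6-C8 changes before C1-N3.

B: And is there any pause on the way, a second act?

A: By the calculation, along the path the bonds change in one stage.

B: That leaves the height. What does the climb come to at the geometry's own method?

A: The calculation gives an 88.0 kcal/mol barrier in electronic energy above the minimum at the reactant end of the path at B3LYP-D3(BJ)/def2-SVP in the gas phase.

B: And with the second method on the same geometries?

A: There the calculation gives an 87.0 kcal/mol barrier in electronic energy above the minimum at the reactant end of the path at ωB97M-V/def2-TZVP//B3LYP-D3(BJ)/def2-SVP in the gas phase.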